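`c1ccc([C:7]#[N+:8][CH2-:2])cc1.CC[C:3]#[CH:4]`

Study notes on this step, for later me.

Start with what sits where. On the ylide side a phenyl ring hangs on C7. C7 is triple-bonded to N8, which bears the formal plus charge, and N8 is bonded to C2, a methylene end with the formal minus charge. On C2 there are two hydrogens and nothing else. So the two outer atoms of the three-atom unit are C7 and C2, with N8 between them. On the other side, C3 and C4 are the two alkyne carbons: C3 carries the ethyl group, C4 a lone hydrogen. The two alkyne ends differ, and so do C7 and C2.

Written out, the step is `c1ccc([C:7]#[N+:8][CH2-:2])cc1.CC[C:3]#[CH:4]>>CC[C:3]1=[CH:4][C:7](c2ccccc2)=[N:8][CH2:2]1`. As drawn, from left to right, this step is a 1,3-dipolar cycloaddition of a nitrile ylide to an alkyne.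

Reading the drawing: two bonds form, C7-C4 and C2-C3. The phenyl-bearing carbon ends up joined to the hydrogen-bearing alkyne carbon, and the methylene end to the ethyl-bearing one. C4-C3 is triple on the left and double on the right, and so is C7-N8. The ring in the drawn product has five members. The ethyl group stays on C3 and the phenyl ring stays on C7. No formal charges remain in the drawn product.

Conventions for the numbers: unless something else is named, an energy here is an electronic energy at B3LYP-D3(BJ)/def2-SVP in the gas phase and a barrier is counted from the complex of the two partners. Also, by bond order is meant the Wiberg bond order in the IAO basis, by charge the IAO charge.

The atoms to look at are C4 and C7, and C2 and C3. At 2% of the stretch of the path in which the bonds change, the electronic energy at B3LYP-D3(BJ)/def2-SVP in the gas phase is 8.1 kcal/mol above the complex of the two partners, with C7-C4 at 2.67 Å (bond order 0.07), C2-C3 at 2.87 Å (0.06).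

Where does the transition state lie? The transition state is reached at 28% of the stretch of the path in which the bonds change.

How high is it? In the calculation, getting there costs a barrier of 11.1 kcal/mol above the complex of the two partners, in electronic energy at B3LYP-D3(BJ)/def2-SVP in the gas phase. The same saddle point carries a barrier of 12.9 kcal/mol above the complex of the two partners, in electronic energy at ωB97M-V/def2-TZVP//B3LYP-D3(BJ)/def2-SVP in the gas phase.

How far have the bond changes come at that saddle point? Judged by how far the bond changes have come at the transition state, 19% on average (under 40% early, over 60% late), the transition state is early; the per cent of the stretch says where it lies on the way, which is another measure. The path has a single stage.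

Where do C7-C4 and C2-C3 stand past the transition state? At 75% of the stretch of the path in which the bonds change, the electronic energy at B3LYP-D3(BJ)/def2-SVP in the gas phase is 30.3 kcal/mol below the complex of the two partners, with C7-C4 at 1.98 Å (bond order 0.81), C2-C3 at 1.77 Å (0.86).

From the point at 75% of that stretch the energy has 59.0 kcal/mol yet to fall to the minimum at the product end of the path. The step has a reaction energy of -89.3 kcal/mol between the minima at the two ends of the path, in electronic energy at B3LYP-D3(BJ)/def2-SVP in the gas phase.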